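Student: how high is the barrier for moving the methyl group in `Cn1ccc(N)c1` from the ring nitrogen to the carbon beside it, and what does the transition state look like?

A good way into your question is a forecast made blind, set against the calculation afterwards. Begin with what the forecaster could see. It had the two drawn structures, the reactant `N[c:2]1[cH:7][cH:1][n:3]([CH3:9])[cH:5]1` and the product `N[C:2]1=[CH:7][C@H:1]([CH3:9])[N:3]=[CH:5]1`, the list of bonds that change, the level of theory and the medium. It saw no energy, no length and no bond order from the calculation.

The drawings themselves say this. In the reactant the methyl carbon C9 is bonded to N3, which belongs to a five-membered ring, and an amino group stands on C2. In the product C9 is bonded to C1, the ring carbon next to N3, and C1 now bears four substituents and is a stereocentre. The bond C9-N3 breaks and the bond C9-C1 forms. N3 and C5 are drawn with a double bond in the product, as are C7 and C2.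

Now the forecast. The forecaster pictured a methyl group that bridges N3 and C1 at the transition state. It reasoned that the old bond would be stretched there and that the new bond would be only partly made. The forecaster argued that a neutral alkyl shift of this kind lacks a good empty orbital at the receiving carbon, so the passage should be costly. It thought that the ring gives up its cyclic delocalisation with nothing gained in return, so the reaction should run uphill. The forecaster inferred from this uphill course that the transition state would lie toward the product side. On the lengths, the forecaster expected the forming bond to be a little longer than the breaking one. The amino group was thought to play a minor part.

Turn to the calculation, and take the geometry of the saddle point first. The migrating carbon is found between its two partners, with C9-C1 measuring 2.02 Å at the transition state. For that new bond, the forecast of 2.08 Å for C9-C1 came out 0.06 Å too long, which counts as a hit. On the nitrogen side the optimised structure has C9-N3 measuring 1.95 Å, and here the forecast of 1.98 Å for C9-N3 came out 0.03 Å too long, which counts as a hit. For scale, the ends of the path show C9-N3 measuring 1.44 Å at the reactant end of the path and C9-C1 measuring 1.53 Å at the product end of the path. The motion across the saddle point belongs to a single imaginary frequency of 715i cm-1.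

Your main question was the height. A word on conventions is needed: what follows is electronic energy at ωB97M-V/def2-TZVP on geometries from B3LYP-D3(BJ)/def2-SVP in the gas phase wherever nothing else is named, with each barrier counted from the minimum at the reactant end of the path. The methyl shift then meets a barrier in electronic energy above the minimum at the reactant end of the path at ωB97M-V/def2-TZVP//B3LYP-D3(BJ)/def2-SVP in the gas phase that comes to 56.6 kcal/mol. Set against this number, the blind forecast of 63.0 kcal/mol for the barrier in electronic energy above the minimum at the reactant end of the path at ωB97M-V/def2-TZVP//B3LYP-D3(BJ)/def2-SVP in the gas phase came out 6.4 kcal/mol too high. The two minima are separated by a reaction energy in electronic energy between the minima at the two ends of the path at ωB97M-V/def2-TZVP//B3LYP-D3(BJ)/def2-SVP in the gas phase that comes to 4.7 kcal/mol.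

What remains is where the saddle point stands between reactant and product, and bond orders speak to that. To be clear about terms, by bond order is meant the Wiberg bond order in the IAO basis, by charge the IAO charge, at B3LYP-D3(BJ)/def2-SVP. The bridging carbon has a bond order of 0.40 for C9-C1 at the transition state and a bond order of 0.44 for C9-N3. Expressed as progress, C9-C1 stands at 41% of its change in bond order, while C9-N3 stands at 56% of its change in bond order. Over the pair, the two forming and breaking bonds have made 49% of their change in bond order on average. As to the position of the saddle point, the blind forecast that the transition state would be late does not hold: the transition state is central.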